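`COC(=O)C[N+:1](=[CH2:5])[O-:3].C[C:9]#[C:8]Br`

Let us put the bond changes on the board before anything else. C5-C8 forms, and O3-C9 forms. These are the two new bonds, and they tie the two molecules into a ring. One molecule is `COC(=O)C[N+:1](=[CH2:5])[O-:3]`: a methylene carbon C5 drawn with a double bond to N1, which bears the formal positive charge, and O3 on N1 with the formal negative charge. N1 also holds the methylene group that leads to the methyl ester. The other molecule is `C[C:9]#[C:8]Br`, where C8 bears the bromine and C9 bears the methyl group, with a triple bond drawn from one to the other.

Now the product, `COC(=O)C[N:1]1[CH2:5][C:8](Br)=[C:9](C)[O:3]1`. We walk round its ring: N1, C5, C8, C9, O3, and home to N1, five atoms as drawn. C5-N1 drops to a single bond. C8-C9 is drawn there as a double bond, still holding bromine at one end and methyl at the other. The ester arm on N1 is untouched.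

So what do we want to know? How high is the climb? Where on the path does the transition state lie? How do the two new bonds stand at the places where we stop to look?

We need conventions before any value goes on the board. For the energies, barriers are counted from the complex of the two partners; unless something else is named they are given in electronic energy, in the gas phase, at B3LYP-D3(BJ)/def2-SVP. For the electronic bookkeeping, the charges are IAO charges and the bond orders are of Wiberg's kind, in the IAO basis.

We begin at the reactant end and look at the two gaps, C5 to C8 and O3 to C9. In the calculation, at 2% of the stretch of the path in which the bonds change the electronic energy at B3LYP-D3(BJ)/def2-SVP in the gas phase is 6.4 kcal/mol above the complex of the two partners, with C5-C8 at 2.67 Å (bond order 0.06), O3-C9 at 2.52 Å (0.06).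

Next we ask for the top of the profile. The reacting atoms N1, C5, C8, C9 and O3 form a ring of five atoms there, and the transition state lies at 34% of the stretch of the path in which the bonds change. Our colleagues will ask how that position is to be read, and judged by how far the bond changes have come, the transition state is early. The climb itself comes out as a 12.6 kcal/mol barrier in electronic energy above the complex of the two partners at B3LYP-D3(BJ)/def2-SVP in the gas phase. Beside it we write the second value on the same geometries, a 15.9 kcal/mol barrier in electronic energy above the complex of the two partners at ωB97M-V/def2-TZVP//B3LYP-D3(BJ)/def2-SVP in the gas phase.

Do the bonds change in separate episodes, or all in one go? The computed path says that along the path the bonds change in one stage.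

Then we move on beyond the top and look at the same two contacts once again, lengths and bond orders side by side. On this stretch, at 51% of the stretch of the path in which the bonds change the electronic energy at B3LYP-D3(BJ)/def2-SVP in the gas phase is 8.1 kcal/mol above the complex of the two partners, with C5-C8 at 1.97 Å (bond order 0.58), O3-C9 at 2.09 Å (0.43).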